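On seeing `[CH2:3]=[CH:4][C:6]#[C:5][NH2:1]` next to `[NH2+:1]=[C-:5][C:6]1=[CH:4][CH2:3]1`, the forecaster thought of a three-membered ring closing from an open chain with no bond broken. To the forecaster the product was a divalent carbon at C5 carrying the amino group. It reasoned that the nitrogen lone pair would have to feed that carbon for the product to be reasonable at all.

From there the forecaster argued that the step as written should be the energetically costly direction. It reasoned that two costs would stack up: the price of the small unsaturated ring, and the price of trading the alkyne for a divalent carbon. The forecaster reasoned that the amino group would offset part of the second cost and none of the first. A barrier above the usual pericyclic range was therefore expected. The forecaster inferred that the saddle point should lie close to the product, with the ring almost closed and the alkyne already bent. The forming bond was expected to be only somewhat stretched relative to the finished ring bond.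

Note to self, what the drawings alone say, from `[C:6](#[C:5][NH2:1])[CH:4]=[CH2:3]>>[C:6]1([C-:5]=[NH2+:1])=[CH:4][CH2:3]1`. C3-C6 forms and closes a ring of three atoms, namely C3, C4 and C6. C4-C3 drops to a single bond. C4-C6 rises to a double bond. C5-C6 drops from a triple to a single bond, and N1-C5 rises to a double bond. C5 ends up with a formal negative charge and N1 with a formal positive one.

Now the calculation. On the course of the step, the path runs in one stage. The geometry has C3-C6 at 1.82 Å at the transition state, to be set beside C3-C6 at 1.53 Å at the product end of the path. For the electronic side, charges are IAO charges and bond orders are Wiberg bond orders in the IAO basis, at B3LYP-D3(BJ)/def2-SVP. The calculation gives a C3-C6 bond order of 0.58 at the transition state, and C3-C6 stands at 65% of its change in bond order. Around the ring it finds a C4-C6 bond order of 1.54 and a C4-C3 bond order of 1.25. On the exocyclic arm it finds a C5-C6 bond order of 1.68 and an N1-C5 bond order of 1.46. The charges on the two carbons that join are worth keeping too: the calculation gives C3 with a charge of -0.30 e at the reactant end of the path and C6 with a charge of -0.12 e. At the saddle point it gives C3 with a charge of -0.24 e at the transition state and C6 with a charge of -0.04 e.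

How high is the climb? Convention for the energies: barriers are counted from the minimum at the reactant end of the path; unless something else is named they are given in electronic energy, in the gas phase, at M06-2X/def2-TZVP//B3LYP-D3(BJ)/def2-SVP. The calculation gives a barrier of 55.4 kcal/mol in electronic energy above the minimum at the reactant end of the path at M06-2X/def2-TZVP//B3LYP-D3(BJ)/def2-SVP in the gas phase. For the whole step it gives a reaction energy of 42.7 kcal/mol in electronic energy between the minima at the two ends of the path at M06-2X/def2-TZVP//B3LYP-D3(BJ)/def2-SVP in the gas phase.

Verdicts, item by item. On the new bond: the blind forecast of 1.82 Å for C3-C6 at the transition state came out exactly right, which counts as a hit. On where the saddle point lies: the blind forecast that the transition state would be late holds: this is a late transition state. On the energy: the blind forecast of 45.0 kcal/mol for the barrier in electronic energy above the minimum at the reactant end of the path at M06-2X/def2-TZVP//B3LYP-D3(BJ)/def2-SVP in the gas phase came out 10.4 kcal/mol too low.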